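Start where nothing has yet changed. Two molecules lie side by side: `Br[C:1]#[N+:6][O-:9]`, a chain of bromine, C1, N6 and O9, with a formal positive charge on N6 and a formal negative charge on O9, and `COC(=O)[C:7](SC)=[CH2:8]`, an alkene whose C7 carries both the methylthio group and the ester group, while C8 is a plain methylene end. The product is `COC(=O)[C@@:7]1(SC)[O:9][N:6]=[C:1](Br)[CH2:8]1`, a ring of five atoms as drawn, made of C7, O9, N6, C1 and C8.

What has to happen can be read off these drawings. C1-C8 forms. O9-C7 forms. C1-N6, drawn triple in the reactant, is drawn double in the product. C8-C7 drops to a single bond. That list says nothing about timing or cost, and a sceptic has to ask for both. Where on the path does the transition state lie? Do the two new bonds close together or one after the other? How high is the climb, and does the figure depend on the method that supplies it?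

Two conventions are needed before any number can be trusted. On the energies, barriers are counted from the complex of the two partners; unless something else is named they are given in electronic energy, in the gas phase, at B3LYP-D3(BJ)/def2-SVP. On the bonds, by bond order is meant the Wiberg bond order in the IAO basis.

Now walk along the path. The place to look is the top of the climb, and what must be known there is how close C1 stands to C8, how close O9 stands to C7, and what bond order each contact has. In the calculation, at 20% of the stretch of the path in which the bonds change the electronic energy at B3LYP-D3(BJ)/def2-SVP in the gas phase is 7.3 kcal/mol above the complex of the two partners, with C1-C8 at 2.22 Å (bond order 0.27), O9-C7 at 2.69 Å (0.11). This is the saddle point, where the reacting atoms form a ring of five atoms, with the ester carbonyl group s-trans to the C8-C7 double bond. How high is the climb? The computed path has a 7.3 kcal/mol barrier in electronic energy above the complex of the two partners at B3LYP-D3(BJ)/def2-SVP in the gas phase. A single method is thin evidence for a height, and a second one on the same geometry yields an 11.3 kcal/mol barrier in electronic energy above the complex of the two partners at ωB97M-V/def2-TZVP//B3LYP-D3(BJ)/def2-SVP in the gas phase.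

What is the sequence of the two new bonds over the whole path? Followed from one end to the other, along the path O9-C7 lags behind C1-C8.

What remains to be checked is the product end. There the things to look at are the same two contacts, now as ring bonds, and the energy relative to the starting complex. Near the close of the stretch, at 97% of the stretch of the path in which the bonds change the electronic energy at B3LYP-D3(BJ)/def2-SVP in the gas phase is 33.8 kcal/mol below the complex of the two partners, with C1-C8 at 1.52 Å (bond order 0.99), O9-C7 at 1.63 Å (0.78).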